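Let us draw the ring of atoms in which the bonds change. At the saddle point the reacting atoms form a ring of four atoms, and we can trace it on the reactant `[H]/[N:6]=[N:3]\N[N:8](C)[C:7](=C)N`: N3, the unlabelled nitrogen bearing a hydrogen next to it, N8, and C7. N8 carries a methyl group and C7, and C7 is the carbon that holds both the amino group and the terminal methylene. N3 is doubly bonded to N6, the nitrogen at the end of the chain.

Now we read across to the product `C=[C:7](N)[N:3](/[NH+]=[N:8]/C)[NH-:6]`. C7-N3 forms. N8-C7 breaks. So the whole aminovinyl group walks from one nitrogen to another, two positions along the chain. In the drawing N3-N6 drops to a single bond, N6 ends up with a negative formal charge, and the middle nitrogen with a positive one, now doubly bonded to N8. The whole step is `[H]/[N:6]=[N:3]\N[N:8](C)[C:7](=C)N>>C=[C:7](N)[N:3](/[NH+]=[N:8]/C)[NH-:6]`.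

The saddle point and the minima on both sides of it were optimised at B3LYP-D3(BJ)/def2-SVP, and every other level we bring in is a single point on those structures. What do we want to know? How high is the climb for this shift? How much does the number move when we change the level? And what does the dispersion term contribute?

Before any energy goes on the board, our convention: unless something else is named, an energy here is an electronic energy at B3LYP-D3(BJ)/def2-SVP in the gas phase, and a barrier is counted from the minimum at the reactant end of the path.

We take the shifts ahead of the barriers, beginning with the dispersion term: at B3LYP-D3(BJ)/def2-SVP, in electronic energy, the D3(BJ) dispersion term moves the barrier, counted from the minimum at the reactant end of the path, by 0.4 kcal/mol, which counts as about the same. Next we leave the geometry's own level for a different one, and the calculation finds that, in electronic energy in the gas phase, the change from B3LYP-D3(BJ)/def2-SVP to M06-2X/def2-TZVP//B3LYP-D3(BJ)/def2-SVP raises the barrier, counted from the minimum at the reactant end of the path, by 5.4 kcal/mol. For the remaining level on our list, in electronic energy in the gas phase, the change from B3LYP-D3(BJ)/def2-SVP to ωB97M-V/def2-TZVP//B3LYP-D3(BJ)/def2-SVP raises the barrier, counted from the minimum at the reactant end of the path, by 4.5 kcal/mol.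

With the shifts on the board, we can write the barriers themselves beside them: keeping the structures of the saddle point and of the minima on both sides as B3LYP-D3(BJ)/def2-SVP gave them, the barrier in electronic energy above the minimum at the reactant end of the path in the gas phase is 66.9 kcal/mol at B3LYP-D3(BJ)/def2-SVP, 67.2 kcal/mol at B3LYP/def2-SVP, 72.3 kcal/mol at M06-2X/def2-TZVP and 71.3 kcal/mol at ωB97M-V/def2-TZVP.

That leaves the other end of the path, the charge-separated product we drew. Where does it lie relative to the reactant minimum? At the geometry's own level we get a reaction energy of 41.1 kcal/mol in electronic energy between the minima at the two ends of the path at B3LYP-D3(BJ)/def2-SVP in the gas phase. Leaving out the dispersion term, we have a reaction energy of 40.6 kcal/mol in electronic energy between the minima at the two ends of the path at B3LYP/def2-SVP//B3LYP-D3(BJ)/def2-SVP in the gas phase. Then comes a reaction energy of 50.2 kcal/mol in electronic energy between the minima at the two ends of the path at M06-2X/def2-TZVP//B3LYP-D3(BJ)/def2-SVP in the gas phase. The remaining entry is a reaction energy of 51.7 kcal/mol in electronic energy between the minima at the two ends of the path at ωB97M-V/def2-TZVP//B3LYP-D3(BJ)/def2-SVP in the gas phase.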